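`C[C:3](C)(C)[N:8](O)[C:6](N)=[O:1]`

The reactant is a urea in which the nitrogen N8 carries a tert-butyl group through its quaternary carbon C3, a hydroxyl group and the carbonyl carbon C6, while C6 also bears an amino group and the double-bonded oxygen O1: `C[C:3](C)(C)[N:8](O)[C:6](N)=[O:1]>>C[C:3](C)(C)[O:1]/[C:6](N)=[N:8]/O`. The steps classed with this one are steps that start from one molecule, taken from two public data sets and computed anew; they share one pattern of bonds with it: a carbon-oxygen bond forms, a carbon-nitrogen bond breaks, a carbon-nitrogen single bond becomes a double bond and a carbon-oxygen double bond becomes a single bond. The class takes in which changing bonds share an atom and leaves out all else in a structure; in size the members go up to 10 non-hydrogen atoms. C3 bears three methyl groups beside N8. The reacting atoms lie in a chain, C3 to N8 to C6 to O1, and the two ends of this chain, C3 and O1, are unbonded in the reactant. Within this one molecule the tert-butyl group passes from N8 to O1: C3-N8 breaks and C3-O1 forms. N8-C6 rises to a double bond, and C6-O1 drops to a single bond. At the saddle point C3, N8, C6 and O1 make up a ring of four atoms. New in the product, an isourea, are the oxygen-bound tert-butyl group and the double bond at C6: C6 now bears O1, the amino group and N8, and N8 bears the hydroxyl group and C6 alone. Barriers from the minimum at the reactant end of the path, in electronic energy, in the gas phase, on geometries optimised at B3LYP-D3(BJ)/def2-SVP. 66.1 kcal/mol at B3LYP-D3(BJ)/def2-SVP, 68.2 kcal/mol at ωB97M-V/def2-TZVP: this step's barrier moves by +2.1 kcal/mol between the two. Its class, 122 steps computed alike, has a median of -1.3 kcal/mol for that change, with eight of ten from -2.6 kcal/mol to +2.0 kcal/mol: this step lies over the upper end of that span. The class moves by -1.3 kcal/mol in the median, by less than its allowance; on a single step the median may help or not; for a next step computed alike expect the barrier at ωB97M-V/def2-TZVP within 3.3 kcal/mol of its barrier at B3LYP-D3(BJ)/def2-SVP plus the class's median: eight of ten or more of the counted steps lay inside. Taken as it is, this step's barrier at B3LYP-D3(BJ)/def2-SVP misses the one at ωB97M-V/def2-TZVP by 2.1 kcal/mol; once the median is added the distance is 3.4 kcal/mol (the sum: 64.8 kcal/mol): outside the allowance; on this step the median added makes the miss larger, not smaller. This step belongs to the 122 steps counted.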